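`COc1ccccc1[C:6]1=[C:3](C#N)[C@H:8]2O[C@@H:4]1[CH:1]=[CH:5]2>>COc1ccccc1[C:6]#[C:3]C#N.o1[cH:8][cH:5][cH:1][cH:4]1`

`COC(OC)[C:6]1=[C:3](C#N)[C@H:8]2O[C@@H:4]1[CH:1]=[CH:5]2>>COC(OC)[C:6]#[C:3]C#N.o1[cH:8][cH:5][cH:1][cH:4]1`

The two reactions shown share their class: either one, taken from left to right as drawn, is a retro-Diels-Alder loss of an alkyne from a 7-oxanorbornadiene to a furan.

The single change between the two structures stands on C6: the 2-methoxyphenyl member bears a 2-methoxyphenyl group there, and the dimethoxymethyl member bears a dimethoxymethyl group, whose central carbon carries two methoxy groups. In each member the left-hand side is one molecule, a bicycle with the six ring carbons C3, C6, C4, C1, C5 and C8, an oxygen bridge between C4 and C8, and a cyano group on C3. The right-hand side is two molecules: furan, a five-membered ring of C4, C1, C5, C8 and the bridging oxygen, and an alkyne whose triple bond joins C6 and C3. In both members C8-C3 breaks and C4-C6 breaks, and these two cuts part the bicycle into the two molecules. C6-C3 is a double bond on the left-hand side and a triple bond on the right-hand side. In the furan ring, C8-C5 rises to a double bond, C1-C4 rises to a double bond, and C5-C1 drops to a single bond. The changed group sits directly on C6, an atom whose bonds change, and it is next to C3 and C4 on the left-hand side. On the right-hand side it stands on the end of the alkyne, next to C3; the furan bears none of it and is the same molecule in both reactions.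

The four reaction energies are electronic energies, computed for the gas phase; right-hand side less left-hand side, taken between the separate, relaxed molecules of the two sides: that is either member's reaction energy; a difference of 1.0 kcal/mol or less is too close to call; above that, the lower reaction energy is the more negative or less positive one; the structures of reactants and products were optimised once, at B3LYP-D3(BJ)/def2-SVP, and both levels use them.

At B3LYP-D3(BJ)/def2-SVP, 13.8 kcal/mol is computed as the reaction energy of the 2-methoxyphenyl member, 17.0 kcal/mol as that of the dimethoxymethyl member; the 2-methoxyphenyl member's reaction energy is the lower of the two, by 3.2 kcal/mol.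

The 2-methoxyphenyl member's reaction energy at ωB97M-V/def2-TZVP amounts to 18.0 kcal/mol, the dimethoxymethyl member's to 21.2 kcal/mol; the difference comes to 3.2 kcal/mol, and the lower value belongs to the 2-methoxyphenyl member.

The dimethoxymethyl member's reaction energy less the 2-methoxyphenyl member's equals the energy of an exchange on paper, in which the dimethoxymethyl member's reaction runs forwards and the 2-methoxyphenyl member's backwards.

From B3LYP-D3(BJ)/def2-SVP to ωB97M-V/def2-TZVP, +4.2 kcal/mol is the shift of the 2-methoxyphenyl member's reaction energy and +4.2 kcal/mol that of the dimethoxymethyl member's; the difference is +3.2 kcal/mol both times: unchanged to the tenth.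

For 202 counted pairs from 157 reactions of the class, this change of level shifts a reaction energy by 1.8 kcal/mol and the difference within a pair by 0.4 kcal/mol, median sizes; in eight pairs out of ten the difference changes by at most 1.2 kcal/mol; a lower member can be named at B3LYP-D3(BJ)/def2-SVP in 108 pairs: at ωB97M-V/def2-TZVP the same member is lower in 98, the other in none, and the call is too close in 10; this pair was itself counted for the class.

On a further pair from this class, estimate the difference at ωB97M-V/def2-TZVP by the one at B3LYP-D3(BJ)/def2-SVP; eight times out of ten the two lie within 1.2 kcal/mol; in 98 of the 108 ranked pairs the lower member stays the same; one reaction energy alone shifts by 1.8 kcal/mol in the median, at least double the 0.4 kcal/mol of a difference; the 1.2 kcal/mol reflects how the differences scatter, not how accurate either level is.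

In this pair the difference is the same to the tenth at both settings, within the rule's 1.2 kcal/mol; at B3LYP-D3(BJ)/def2-SVP as at ωB97M-V/def2-TZVP, the lower reaction energy belongs to the 2-methoxyphenyl member.

How often such an estimate holds was counted on some computed cases of the class; for further cases it may hold less often.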